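The reaction `C[CH2:2]C.CN[CH:1](C)[CH:4]=O>>CN[CH2:1]C.C[CH:2](C)[CH:4]=O` needs two new bonds and the loss of two old ones: C1-H2 and C2-C4 form, while C2-H2 breaks and C4-C1 breaks. The steps of one class all share one pattern of changing bonds between the same elements; in this step a carbon-carbon bond forms, a carbon-hydrogen bond forms, a carbon-carbon bond breaks and a carbon-hydrogen bond breaks; the members are steps that start from two molecules, taken from a public data set and computed anew. For the class it counts which bonds change and which of them share an atom, nothing else in the molecules; no member has more than 10 non-hydrogen atoms. Propane, `C[CH2:2]C`, brings in C2, its central carbon, which bears two methyl groups, one further hydrogen and H2. The other molecule, `CN[CH:1](C)[CH:4]=O`, is an aldehyde: its carbonyl carbon C4 bears the oxygen, a hydrogen and C1. C1 bears a methyl group, a hydrogen and the nitrogen of a secondary amine, and that nitrogen carries a methyl group and a hydrogen of its own. C2 and C4 start in separate molecules, as do C1 and H2. At the saddle point the reacting atoms C1, H2, C2 and C4 form a ring of four atoms. The new C1-H2 bond makes ethylmethylamine, `C[CH2:1]NC`, in which C1 bears two hydrogens, a methyl group and the nitrogen; the new C2-C4 bond makes isobutyraldehyde, `C[CH:2](C)[CH:4]=O`, in which C2 bears the formyl group, two methyl groups and one hydrogen. Barriers from the separated molecules, in electronic energy, in the gas phase, on geometries optimised at B3LYP-D3(BJ)/def2-SVP. +2.2 kcal/mol: by so much this step's barrier moves from M06-2X/def2-TZVP, 83.6 kcal/mol, to ωB97M-V/def2-TZVP, 85.8 kcal/mol. The 86 steps of its class computed alike show +1.5 kcal/mol in the median for that change, eight of ten between +0.8 kcal/mol and +1.9 kcal/mol: this step lies over the upper end of that span. The barrier at ωB97M-V/def2-TZVP of a next step computed alike is estimated by its barrier at M06-2X/def2-TZVP with the class's median added, give or take 0.7 kcal/mol: in the class itself that held for eight of ten or more of the steps. Left as it stands, this step's 83.6 kcal/mol at M06-2X/def2-TZVP lies 2.2 kcal/mol from its barrier at ωB97M-V/def2-TZVP; the sum with the median, 85.1 kcal/mol, is 0.7 kcal/mol off, within the allowance; the allowance is the longer of the span's two sides from the median, so a step beyond the end nearer the median can still lie within the allowance. The 86 steps counted include this step.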